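`C[S@@:9](=[O:4])[C:5](C)(C)[CH2:2]C1CC1`
`C[S@:9](=[O:4])[C:5](C)(CC1CC1)[CH3:3]`

The sulfur S9 in `C[S@@:9](=[O:4])[C:5](C)(C)[CH2:2]C1CC1` carries a methyl group, the oxygen O4 and the carbon C5. C5 holds two methyl groups and the methylene carbon C2, and C2 in turn holds a cyclopropyl ring. The hydrogens next to C5 therefore sit on two kinds of carbon: the methyl carbons, with C3 as the one labelled below, and C2.

Which bonds change on each path? O4 can take a hydrogen from either kind of carbon. The methylene hydrogen path is drawn as `C[S@@:9](=[O:4])[C:5](C)(C)[CH2:2]C1CC1>>C[S:9][OH:4].C[C:5](C)=[CH:2]C1CC1`, and the methyl hydrogen path as `C[S@:9](=[O:4])[C:5](C)(CC1CC1)[CH3:3]>>C[S:9][OH:4].C[C:5](CC1CC1)=[CH2:3]`. The drawings of the reactant are mirror images, but either enantiomer can take either path. On the first, H2-O4 forms while H2-C2 and C5-S9 break. On the second, H3-O4 forms while H3-C3 and C5-S9 break. Both paths give the sulfur product `CSO`. C2-C5 rises to a double bond on the methylene hydrogen path, C3-C5 rises to a double bond on the methyl hydrogen path, and O4-S9 drops to a single bond on both. The two alkenes are `CC(C)=CC1CC1` and `C=C(C)CC1CC1`.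

Which hydrogen should leave over the lower barrier? The forecaster reasoned that the ring on C2 would lend its bent bonds to a centre losing its hydrogen. It reasoned that the trisubstituted alkene conjugated with the ring would already help at the saddle point. The arm on C2 would have to line up beside a methyl on C5 at some cost. The forecaster judged that the help would outweigh that cost. The forecaster expected that the methylene hydrogen path would have the lower barrier.

Unless the sentence names something else, read every energy as electronic energy at ωB97M-V/def2-TZVP on geometries from B3LYP-D3(BJ)/def2-SVP in the gas phase and every barrier as measured from the reactant at its lowest located minimum. On the two barriers, the blind forecast that the methylene hydrogen path would have the lower barrier does not hold: the barrier in electronic energy above the reactant at its lowest located minimum at ωB97M-V/def2-TZVP//B3LYP-D3(BJ)/def2-SVP in the gas phase on the methyl hydrogen path, 35.5 kcal/mol, and that on the methylene hydrogen path, 35.0 kcal/mol, are about the same.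

How wide is the gap between them? The barrier in electronic energy above the reactant at its lowest located minimum at ωB97M-V/def2-TZVP//B3LYP-D3(BJ)/def2-SVP in the gas phase of the methylene hydrogen path and that of the methyl hydrogen path lie 0.5 kcal/mol apart, which counts as about the same. The methylene hydrogen path and the methyl hydrogen path lie too close to name a winner.

What do the transition states look like from the hydrogen's side? By bond order is meant the Wiberg bond order in the IAO basis, by charge the IAO charge, at B3LYP-D3(BJ)/def2-SVP. Start from H2: H2-C2 stands at 48% of its change in bond order at the transition state of the methylene hydrogen path, and H2-O4 stands at 46% of its change in bond order. Put as a relation between its two bonds, H2-C2 and H2-O4 are about equally far along at the transition state of the methylene hydrogen path. Then H3: H3-C3 stands at 49% of its change in bond order at the transition state of the methyl hydrogen path, and H3-O4 stands at 47% of its change in bond order. Its two bonds compare like this: at the transition state of the methyl hydrogen path, H3-C3 and H3-O4 are about equally far along. For the position of the saddle point, the transition state is central in both paths.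

What do C5 and the sulfur side show? The two paths are about the same in the share of its change in bond order that C5-S9 has made, the charge on C5, the charge on S9 and the charge on O4, all at the transition state.

The carbon that gives up its hydrogen comes next, with the hydrogen itself. The calculation places 0.23 e on H2 at the transition state of the methylene hydrogen path and -0.28 e on C2. Across the fork it places 0.23 e on H3 at the transition state of the methyl hydrogen path and -0.43 e on C3.

Now the products: the reaction energy in electronic energy between the separate, relaxed molecules of the two sides at ωB97M-V/def2-TZVP//B3LYP-D3(BJ)/def2-SVP in the gas phase on the methylene hydrogen path, 17.6 kcal/mol, is lower than that on the methyl hydrogen path, 19.3 kcal/mol.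

A second pair of barriers stands beside the first: the barrier in electronic energy above the reactant at its lowest located minimum at B3LYP-D3(BJ)/def2-SVP in the gas phase on the methyl hydrogen path, 23.9 kcal/mol, is higher than that on the methylene hydrogen path, 22.1 kcal/mol.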